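Read as drawn, the two reactants offer few groups to consider. The dipole `[CH:8]#[N+:3][O-:5]` is a chain of three heavy atoms: C8 bears one hydrogen, N3 carries the formal positive charge, and O5 the formal negative charge. Its partner `C[C:7]1=[CH:9]C1` is a ring of three carbons with one double bond, C7-C9. C7 carries the methyl group, C9 carries a hydrogen, and the remaining ring carbon is a methylene that takes no part in the bond changes.

Both ends of the dipole must bond to the two alkene carbons, and the methyl group makes the two orientations distinct. On the methyl-bearing carbon at oxygen path, `[CH:8]#[N+:3][O-:5].C[C:7]1=[CH:9]C1>>C[C@:7]12C[C@H:9]1[CH:8]=[N:3][O:5]2`, C8-C9 forms and O5-C7 forms, which gives `C[C@]12C[C@H]1C=NO2`. On the methyl-bearing carbon at carbon path, `[CH:8]#[N+:3][O-:5].C[C:7]1=[CH:9]C1>>C[C@@:7]12C[C@@H:9]1[O:5][N:3]=[CH:8]2`, C8-C7 forms and O5-C9 forms, which gives `C[C@:7]12[CH:8]=[N:3][O:5][C@H:9]1C2`. In either product C8-N3 drops to a double bond and the former alkene bond drops to a single bond. The reacting atoms form a ring of five atoms at each transition state. Each product keeps the small carbon ring of the alkene, now fused to the new heterocycle.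

From the structures alone, the forecaster reasoned that the methyl group releases electron density toward the remote alkene carbon. That carbon should then be the natural partner for the carbon end of the dipole, which the forecaster pictured as electrophilic. The oxygen end, with its negative charge and lone pairs, was expected to go to the substituted carbon. The forecaster argued that repulsion would point the same way, with the hydrogen-bearing carbon end expected to suffer more next to the methyl group than the slim oxygen end. The forecaster expected that the methyl-bearing carbon at oxygen path would have the lower barrier. It reasoned that one methyl group should have a moderate effect, and that a very reactive alkene would compress the difference between the two barriers.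

A convention is needed before any energy is quoted: energies are given in electronic energy at ωB97M-V/def2-TZVP//B3LYP-D3(BJ)/def2-SVP in the gas phase, unless something else is named, and a barrier is counted from the separated molecules. On the question of direction, the blind forecast that the methyl-bearing carbon at oxygen path would have the lower barrier holds: the barrier in electronic energy above the separated molecules at ωB97M-V/def2-TZVP//B3LYP-D3(BJ)/def2-SVP in the gas phase on the methyl-bearing carbon at carbon path, 13.4 kcal/mol, is higher than that on the methyl-bearing carbon at oxygen path, 11.4 kcal/mol. The blind forecast of 2.5 kcal/mol for the gap by which the methyl-bearing carbon at oxygen path would lie below the other, both barriers taken in electronic energy above the separated molecules at ωB97M-V/def2-TZVP//B3LYP-D3(BJ)/def2-SVP in the gas phase, came out 0.5 kcal/mol too large, which counts as a hit.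

Stated as the calculation's own result, the barrier in electronic energy above the separated molecules at ωB97M-V/def2-TZVP//B3LYP-D3(BJ)/def2-SVP in the gas phase of the methyl-bearing carbon at carbon path lies 2.0 kcal/mol above that of the methyl-bearing carbon at oxygen path. Within that limit of two orientations, the methyl-bearing carbon at oxygen path is favoured over the methyl-bearing carbon at carbon path, of the paths computed. What is shown is a pair of computed barriers from a common zero.

The transition states can next be examined for what sets them apart. Here charges are IAO charges and bond orders are Wiberg bond orders in the IAO basis, at B3LYP-D3(BJ)/def2-SVP. As to position along the path, the transition state is early in both paths. Several descriptors do nothing to separate the orientations: the two paths are about the same in the mean share of their change in bond order that the two forming bonds have made and the charge on C8, all at the transition state. One measure that does differ concerns how evenly the bond changes proceed, where the synchronicity at the transition state of the methyl-bearing carbon at carbon path, 0.86, is larger than that at the transition state of the methyl-bearing carbon at oxygen path, 0.80.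

The charges on the alkene carbons and on oxygen give a second contrast between the members. The optimised saddle point has -0.32 e on O5 at the transition state of the methyl-bearing carbon at oxygen path, -0.19 e on C9 and 0.05 e on C7. Its counterpart carries -0.30 e on O5 at the transition state of the methyl-bearing carbon at carbon path, 0.00 e on C7 and -0.14 e on C9.

The product side is the next point of comparison: the reaction energy in electronic energy between the separate, relaxed molecules of the two sides at ωB97M-V/def2-TZVP//B3LYP-D3(BJ)/def2-SVP in the gas phase on the methyl-bearing carbon at carbon path, -71.8 kcal/mol, is higher than that on the methyl-bearing carbon at oxygen path, -74.3 kcal/mol.

A last check concerns the dependence of the ordering on the method used for the energies. With the energies taken from the geometry optimisations themselves, the barrier in electronic energy above the separated molecules at B3LYP-D3(BJ)/def2-SVP in the gas phase on the methyl-bearing carbon at oxygen path, 7.3 kcal/mol, is lower than that on the methyl-bearing carbon at carbon path, 9.4 kcal/mol.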